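Looking at the drawing of `CC(=O)c1ccc([C@@H:4]2[CH:1]=[CH:6][CH2:7][S:9]2(=O)=O)cc1`, I see a five-membered ring with a sulfur in it. S9 carries two oxygens and sits between C4 and C7. C7 is a plain methylene carbon. C4 carries one hydrogen and a phenyl ring, and that phenyl ring has an acetyl group para to C4. Next to C4 stands the ring's double bond, between C1 and C6, and C6 is joined to C7.

Two bonds break in this step, C4-S9 and C7-S9, and the sulfur leaves with its two oxygens as sulfur dioxide, `O=S=O`. C4-C1 rises to a double bond, C6-C7 rises to a double bond, and C1-C6 drops to a single bond. What stays behind is the open chain of the diene `[CH2:7]=[CH:6]/[CH:1]=[CH:4]\c1ccc(C(C)=O)cc1`, with the aryl group still on C4.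

A barrier from a calculation comes with a level attached. The saddle point of this step and the minima on both sides were optimised at B3LYP-D3(BJ)/def2-SVP. The two other levels, PBE0-D3(BJ)/def2-SVP and ωB97X-D/def2-TZVP, are single points on those same structures. How high is the barrier at the level of the geometry? What do the two single points give for this saddle point? Where does the product side come out at each level? And how far apart do the numbers lie?

Unless something else is named, an energy here is an electronic energy at B3LYP-D3(BJ)/def2-SVP in the gas phase, and a barrier is counted from the reactant at its lowest located minimum. For this ring to open and shed its sulfur, the calculation gives a barrier in electronic energy above the reactant at its lowest located minimum at B3LYP-D3(BJ)/def2-SVP in the gas phase that comes to 18.9 kcal/mol. The first single point on the same saddle point brings a barrier in electronic energy above the reactant at its lowest located minimum at PBE0-D3(BJ)/def2-SVP//B3LYP-D3(BJ)/def2-SVP in the gas phase that comes to 26.6 kcal/mol. The second single point brings a barrier in electronic energy above the reactant at its lowest located minimum at ωB97X-D/def2-TZVP//B3LYP-D3(BJ)/def2-SVP in the gas phase that comes to 33.8 kcal/mol.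

Now the product side, with the diene and sulfur dioxide apart from each other. The optimised structures yield a reaction energy in electronic energy between the separate, relaxed molecules of the two sides at B3LYP-D3(BJ)/def2-SVP in the gas phase that comes to 6.0 kcal/mol. Next in line stands a reaction energy in electronic energy between the separate, relaxed molecules of the two sides at PBE0-D3(BJ)/def2-SVP//B3LYP-D3(BJ)/def2-SVP in the gas phase that comes to 17.1 kcal/mol. The remaining single point yields a reaction energy in electronic energy between the separate, relaxed molecules of the two sides at ωB97X-D/def2-TZVP//B3LYP-D3(BJ)/def2-SVP in the gas phase that comes to 14.3 kcal/mol.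

That leaves the distance between each single point and the level of the geometry, for the barrier of this one step. Going from B3LYP-D3(BJ)/def2-SVP to PBE0-D3(BJ)/def2-SVP//B3LYP-D3(BJ)/def2-SVP, in electronic energy in the gas phase, raises the barrier, counted from the reactant at its lowest located minimum, by 7.6 kcal/mol. Taking the other single point in the same way, going from B3LYP-D3(BJ)/def2-SVP to ωB97X-D/def2-TZVP//B3LYP-D3(BJ)/def2-SVP, in electronic energy in the gas phase, raises the barrier, counted from the reactant at its lowest located minimum, by 14.8 kcal/mol.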